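`Fc1cc(F)cc([C@:4]23[CH:6]=[CH:2][C@H:11]([CH:10]=[CH:5]2)[CH2:7][CH2:9]3)c1`

Read the drawing before anything else, and trust nothing beyond it. C4 is a bridgehead carbon that carries a difluorophenyl group, and C11, the other bridgehead, carries a hydrogen. Next to C4 stand C6 and C5, next to C11 stand C2 and C10, and these four carbons carry the two drawn double bonds, C6-C2 and C10-C5. The third bridge is made of two methylene carbons joined to each other, C9 on C4 and C7 on C11.

The step as drawn is `Fc1cc(F)cc([C@:4]23[CH:6]=[CH:2][C@H:11]([CH:10]=[CH:5]2)[CH2:7][CH2:9]3)c1>>Fc1cc(F)cc(-[c:4]2[cH:6][cH:2][cH:11][cH:10][cH:5]2)c1.[CH2:7]=[CH2:9]`. As drawn, from left to right, this step is a retro-Diels-Alder loss of an alkene from a bicyclooctadiene to an arene. Two bonds break, C4-C9 and C11-C7, and C7-C9 rises to a double bond in the ethylene on the right-hand side. The ring through C4, C6, C2, C11, C10 and C5 is an arene on that side.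

From the structures alone one would expect a single pericyclic passage over one saddle point, with both bridge bonds stretched. The forecaster reasoned that the aryl group on C4 would spread out any radical or charge character growing at that bridgehead, whereas C11 would have no such help. C4-C9 should therefore stretch earlier, with C11-C7 lagging. The forecaster argued that a fragmentation giving up energy would pass a transition state resembling the bicyclic reactant, so the saddle point should lie early. The barrier should be set by two carbon-carbon bonds stretching while the gain from the new ring would arrive only gradually.

Now to the path itself, from the reactant end. Unless something else is named, an energy here is an electronic energy at B3LYP-D3(BJ)/def2-SVP in the gas phase, and a barrier is counted from the minimum at the reactant end of the path. The bond orders are of Wiberg's kind, in the IAO basis.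

What do C4-C9 and C11-C7 look like near the start of the stretch? At 3% of the stretch of the path in which the bonds change the electronic energy at B3LYP-D3(BJ)/def2-SVP in the gas phase is 6.1 kcal/mol above the minimum at the reactant end of the path, with C4-C9 at 1.78 Å (bond order 0.84), C11-C7 at 1.63 Å (0.91).

Where does the saddle point lie? The transition state lies at 43% of the stretch of the path in which the bonds change. For its place on the path, the blind forecast that the transition state would be early does not hold: judged by how far the bond changes have come, the transition state is central.

How high does that saddle point stand above the bicyclic minimum? The calculation gives a 25.6 kcal/mol barrier in electronic energy above the minimum at the reactant end of the path at B3LYP-D3(BJ)/def2-SVP in the gas phase. Beside it stands a 33.1 kcal/mol barrier in electronic energy above the minimum at the reactant end of the path at ωB97M-V/def2-TZVP//B3LYP-D3(BJ)/def2-SVP in the gas phase. The blind forecast of 33.0 kcal/mol for the barrier in electronic energy above the minimum at the reactant end of the path at B3LYP-D3(BJ)/def2-SVP in the gas phase came out 7.4 kcal/mol too high.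

Do C4-C9 and C11-C7 change together or one after the other? C4-C9 is half changed at 42% of the stretch of the path in which the bonds change; C11-C7 is half changed at 46% of that stretch. As to the sequence, the blind forecast that C4-C9 would change before C11-C7 along the path stays open: the calculation does not settle it. The forecast that the path would run in one stage holds: the path has a single stage.

What remains of C4-C9 and C11-C7 at the last point of the stretch? At 98% of the stretch of the path in which the bonds change the electronic energy at B3LYP-D3(BJ)/def2-SVP in the gas phase is 4.1 kcal/mol above the minimum at the reactant end of the path, with C4-C9 at 2.62 Å (bond order 0.05), C11-C7 at 2.59 Å (0.05). At 98% of that stretch the path is not yet at its end: the energy there lies 16.2 kcal/mol above the minimum at the product end of the path. Then comes a reaction energy in electronic energy between the minima at the two ends of the path at B3LYP-D3(BJ)/def2-SVP in the gas phase that comes to -12.1 kcal/mol.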